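Let us begin with the drawing, and keep your eye on the atoms that carry labels. Our reactant is `c1ccc([C:4]2=[CH:1][C:8](=[O:3])[C:7](=[O:2])[O:6]2)c(C2CC2)c1`. It holds a five-membered ring with one oxygen in it. C4 bears a benzene ring, and that benzene ring carries a cyclopropyl group on the carbon next to the point of attachment. C1, the neighbour of C4, bears one hydrogen and is joined to C4 by a double bond. C8, next to C1, is a carbonyl carbon with O3. C7, next to C8, is a second carbonyl carbon with O2, and O6 closes the ring by linking C7 back to C4. So you have two carbonyl groups bonded to each other, with C7 also bonded to the ring oxygen O6.

Here is the step as drawn: `c1ccc([C:4]2=[CH:1][C:8](=[O:3])[C:7](=[O:2])[O:6]2)c(C2CC2)c1>>c1ccc([C:4]([CH:1]=[C:8]=[O:3])=[O:6])c(C2CC2)c1.[C-:7]#[O+:2]`. The step drawn here, read from left to right, is a loss of carbon monoxide from a furan-2,3-dione to an alpha-oxoketene. Read the two sides against each other. O6-C7 breaks and C7-C8 breaks, so C7 departs with O2 as `[C-]#[O+]`. What remains is `[O:3]=[C:8]=[CH:1][C:4](=[O:6])c1ccccc1C1CC1`. On that side O6-C4 rises to a double bond, C8-C1 rises to a double bond, and C1-C4 drops to a single bond; in the departing carbon monoxide, C7-O2 rises to a triple bond. The benzene ring and its cyclopropyl group stand on C4 on both sides of the arrow.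

Now you can walk along the path. Barriers are counted from the minimum at the reactant end of the path; unless something else is named they are given in electronic energy, in the gas phase, at B3LYP-D3(BJ)/def2-SVP. Bond orders are Wiberg bond orders in the IAO basis. Keep C7 in view, the one atom that both breaking bonds share. Where does the transition state lie? The transition state comes at 48% of the stretch of the path in which the bonds change. Read O6-C7 and C7-C8 at that spot: 48% into the stretch of the path in which the bonds change, the electronic energy at B3LYP-D3(BJ)/def2-SVP in the gas phase stands at 27.6 kcal/mol above the minimum at the reactant end of the path; O6-C7 is 2.06 Å long (bond order 0.26), C7-C8 is 2.08 Å long (0.36).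

How high is that climb for you? The calculation puts it at a 27.6 kcal/mol barrier in electronic energy above the minimum at the reactant end of the path at B3LYP-D3(BJ)/def2-SVP in the gas phase. Beside it stands a 27.4 kcal/mol barrier in electronic energy above the minimum at the reactant end of the path at ωB97M-V/def2-TZVP//B3LYP-D3(BJ)/def2-SVP in the gas phase.

Now take the two breaking bonds, O6-C7 and C7-C8. Do they change together or one after the other? Along the path O6-C7 changes before C7-C8. O6-C7 is half changed at 26% of the stretch of the path in which the bonds change, and C7-C8 is half changed at 42% of that stretch. How far have the bond changes come at the transition state? Judged by how far the bond changes have come at the transition state, 67% on average (under 40% early, over 60% late), the transition state is late; the per cent of the stretch says where it lies on the way, which is another measure. The path runs in one stage.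

Now go on along the path and read O6-C7 and C7-C8 once more: 99% into the stretch of the path in which the bonds change, the electronic energy at B3LYP-D3(BJ)/def2-SVP in the gas phase stands at 22.4 kcal/mol above the minimum at the reactant end of the path; O6-C7 is 2.48 Å long (bond order 0.07), C7-C8 is 2.72 Å long (0.04). At 99% of that stretch the path is not yet at its end: the energy there lies 3.9 kcal/mol above the minimum at the product end of the path. The calculation gives an 18.5 kcal/mol reaction energy in electronic energy between the minima at the two ends of the path at B3LYP-D3(BJ)/def2-SVP in the gas phase.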